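Exam question: how high is the barrier of the step below, and what does "the barrier" mean for one saddle point?

The ring of atoms in which the bonds change closes in `[CH2:5]=[S+:1][O-:4].C[C:6](C)=[CH:2]C(F)(F)F>>C[C:6]1(C)[CH2:5][S:1][O:4][C@H:2]1C(F)(F)F`, and its five members are S1, O4, C2, C6 and C5. C2 carries the trifluoromethyl group and C6 carries two methyl groups. Two bonds form, C5-C6 and O4-C2. C5-S1 drops to a single bond, and C6-C2 drops to a single bond. The step drawn here, read from left to right, is a 1,3-dipolar cycloaddition of a sulfine (a thiocarbonyl oxide) to an alkene.

Two questions are open. How high does the saddle point stand above the separated molecules? How far does that number move with the kind of energy, the level and the medium?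

For the answer, unless something else is named, an energy here is an electronic energy at ωB97M-V/def2-TZVP on geometries from B3LYP-D3(BJ)/def2-SVP in the gas phase, and a barrier is counted from the separated molecules. The calculation gives a 24.6 kcal/mol barrier in electronic energy above the separated molecules at ωB97M-V/def2-TZVP//B3LYP-D3(BJ)/def2-SVP in the gas phase.

Zero-point energy comes in next, giving a 26.4 kcal/mol barrier in electronic energy with zero-point energy above the separated molecules at ωB97M-V/def2-TZVP//B3LYP-D3(BJ)/def2-SVP in the gas phase. Going from electronic energy to electronic energy with zero-point energy at B3LYP-D3(BJ)/def2-SVP in the gas phase raises the barrier, counted from the separated molecules, by 1.8 kcal/mol. The enthalpy of activation is the heat content of the saddle point minus that of the separated molecules, with the vibrational and thermal energy of each counted in. The enthalpy gives a 25.4 kcal/mol barrier in enthalpy above the separated molecules at ωB97M-V/def2-TZVP//B3LYP-D3(BJ)/def2-SVP in the gas phase. Going from electronic energy to enthalpy at B3LYP-D3(BJ)/def2-SVP in the gas phase moves the barrier, counted from the separated molecules, by 0.9 kcal/mol, which counts as about the same. The free energy brings a 40.1 kcal/mol barrier in free energy (harmonic, 1 atm) above the separated molecules at ωB97M-V/def2-TZVP//B3LYP-D3(BJ)/def2-SVP in the gas phase. The treatment of the low modes then gives a 40.0 kcal/mol barrier in free energy (low modes after Grimme, 1 atm) above the separated molecules at ωB97M-V/def2-TZVP//B3LYP-D3(BJ)/def2-SVP in the gas phase. The standard state is the remaining choice, with a 38.2 kcal/mol barrier in free energy (harmonic, 1 M) above the separated molecules at ωB97M-V/def2-TZVP//B3LYP-D3(BJ)/def2-SVP in the gas phase. Both choices in one number give a 38.2 kcal/mol barrier in free energy (low modes after Grimme, 1 M) above the separated molecules at ωB97M-V/def2-TZVP//B3LYP-D3(BJ)/def2-SVP in the gas phase.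

The same geometries can also be taken to other levels. With the saddle point and the minima on both sides kept as optimised at B3LYP-D3(BJ)/def2-SVP, the barrier in electronic energy above the separated molecules in the gas phase comes to 12.3 kcal/mol at B3LYP-D3(BJ)/def2-SVP, 17.2 kcal/mol at M06-2X/6-311+G(d,p), 14.9 kcal/mol at M06-2X/6-31G(d), 24.1 kcal/mol at M06-2X/def2-TZVP and 24.6 kcal/mol at ωB97M-V/def2-TZVP. Taken one at a time, the shifts run as follows for the smallest basis of the second functional: in electronic energy in the gas phase, the change from B3LYP-D3(BJ)/def2-SVP to M06-2X/6-31G(d)//B3LYP-D3(BJ)/def2-SVP raises the barrier, counted from the separated molecules, by 2.6 kcal/mol. The next one is this: in electronic energy in the gas phase, the change from B3LYP-D3(BJ)/def2-SVP to M06-2X/6-311+G(d,p)//B3LYP-D3(BJ)/def2-SVP raises the barrier, counted from the separated molecules, by 4.9 kcal/mol. The last one is this: in electronic energy in the gas phase, the change from B3LYP-D3(BJ)/def2-SVP to M06-2X/def2-TZVP//B3LYP-D3(BJ)/def2-SVP raises the barrier, counted from the separated molecules, by 11.8 kcal/mol.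

Solvent comes last, and each solvent has two models. Acetonitrile opens the list: going from the gas phase to a conductor-like polarizable continuum model of acetonitrile at B3LYP-D3(BJ)/def2-SVP, in electronic energy, raises the barrier, counted from the separated molecules, by 1.7 kcal/mol. Its second model gives this: going from the gas phase to the SMD (solvation model based on density) continuum model of acetonitrile at B3LYP-D3(BJ)/def2-SVP, in electronic energy, moves the barrier, counted from the separated molecules, by 0.7 kcal/mol, which counts as about the same. Toluene is the other solvent: going from the gas phase to a conductor-like polarizable continuum model of toluene at B3LYP-D3(BJ)/def2-SVP, in electronic energy, moves the barrier, counted from the separated molecules, by 1.0 kcal/mol, which counts as about the same. Its second model gives this: going from the gas phase to the SMD (solvation model based on density) continuum model of toluene at B3LYP-D3(BJ)/def2-SVP, in electronic energy, moves the barrier, counted from the separated molecules, by 0.6 kcal/mol, which counts as about the same.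

The step leads to the five-membered ring `CC1(C)CSO[C@H]1C(F)(F)F`. The path has a reaction energy of -36.3 kcal/mol in electronic energy between the minima at the two ends of the path at B3LYP-D3(BJ)/def2-SVP in the gas phase. It also has a reaction energy of -29.1 kcal/mol in electronic energy between the minima at the two ends of the path at ωB97M-V/def2-TZVP//B3LYP-D3(BJ)/def2-SVP in the gas phase.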